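`[CH:5]#[CH:1].Fc1ccccc1[S:6][OH:7]`

I look at the atoms that react. C1 and C5 each carry one hydrogen and nothing else, and a triple bond joins them. S6 sits on a benzene ring, and the ring carbon next to that attachment bears a fluorine. S6 also holds O7, and O7 holds H7.

The step as drawn: `[CH:5]#[CH:1].Fc1ccccc1[S:6][OH:7]>>Fc1ccccc1[S@:6]([CH:1]=[CH2:5])=[O:7]`. I read the bonds off it. C1-S6 forms. C5-H7 forms. O7-H7 breaks. So the former H7 sits on C5 in the product, and S6 sits on C1. C5-C1 is triple on the left and double on the right, and S6-O7 is single on the left and double on the right. The step drawn here, read from left to right, is a syn addition of a sulfenic acid to an alkyne over five centres, giving the vinyl sulfoxide.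

I have one saddle point for this step, and its geometry comes from B3LYP-D3(BJ)/def2-SVP. The minima on both sides come from that same level. Every other level here is a single point on those geometries. What does each change of level do to the barrier? How high is the barrier at each level? And what is the reaction energy at each?

Unless the sentence names something else, read every energy as electronic energy at B3LYP-D3(BJ)/def2-SVP in the gas phase and every barrier as measured from the separated molecules.

I begin with the dispersion term. At B3LYP-D3(BJ)/def2-SVP, in electronic energy, the D3(BJ) dispersion term lowers the barrier, counted from the separated molecules, by 5.1 kcal/mol. Basis set next: set against B3LYP-D3(BJ)/def2-SVP, B3LYP-D3(BJ)/def2-TZVP//B3LYP-D3(BJ)/def2-SVP raises the barrier, counted from the separated molecules, by 1.3 kcal/mol; both barriers are in electronic energy in the gas phase. Then a second functional: set against B3LYP-D3(BJ)/def2-SVP, M06-2X/6-31G(d)//B3LYP-D3(BJ)/def2-SVP raises the barrier, counted from the separated molecules, by 5.0 kcal/mol; both barriers are in electronic energy in the gas phase. Then a third functional: set against B3LYP-D3(BJ)/def2-SVP, ωB97X-D/def2-SVP//B3LYP-D3(BJ)/def2-SVP raises the barrier, counted from the separated molecules, by 4.6 kcal/mol; both barriers are in electronic energy in the gas phase. Same functional, next basis set: set against B3LYP-D3(BJ)/def2-SVP, ωB97X-D/def2-TZVP//B3LYP-D3(BJ)/def2-SVP raises the barrier, counted from the separated molecules, by 5.3 kcal/mol; both barriers are in electronic energy in the gas phase.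

Those are the shifts. Now I write down the barriers themselves, in the same order. The barrier in electronic energy above the separated molecules in the gas phase, always with the saddle point and the minima on both sides as optimised at B3LYP-D3(BJ)/def2-SVP, comes to 7.7 kcal/mol at B3LYP-D3(BJ)/def2-SVP, 12.8 kcal/mol at B3LYP/def2-SVP, 9.0 kcal/mol at B3LYP-D3(BJ)/def2-TZVP, 12.7 kcal/mol at M06-2X/6-31G(d), 12.3 kcal/mol at ωB97X-D/def2-SVP and 13.0 kcal/mol at ωB97X-D/def2-TZVP.

Now the reaction energies, taken level by level in that order. For the level of the geometry, the calculation gives a reaction energy of -27.0 kcal/mol at B3LYP-D3(BJ)/def2-SVP in the gas phase, in electronic energy, between the separate, relaxed molecules of the two sides. Then comes a reaction energy of -21.9 kcal/mol at B3LYP/def2-SVP//B3LYP-D3(BJ)/def2-SVP in the gas phase, in electronic energy, between the separate, relaxed molecules of the two sides. Next I note a reaction energy of -33.0 kcal/mol at B3LYP-D3(BJ)/def2-TZVP//B3LYP-D3(BJ)/def2-SVP in the gas phase, in electronic energy, between the separate, relaxed molecules of the two sides. The second functional brings a reaction energy of -27.7 kcal/mol at M06-2X/6-31G(d)//B3LYP-D3(BJ)/def2-SVP in the gas phase, in electronic energy, between the separate, relaxed molecules of the two sides. The third brings a reaction energy of -26.2 kcal/mol at ωB97X-D/def2-SVP//B3LYP-D3(BJ)/def2-SVP in the gas phase, in electronic energy, between the separate, relaxed molecules of the two sides. My final entry is a reaction energy of -32.9 kcal/mol at ωB97X-D/def2-TZVP//B3LYP-D3(BJ)/def2-SVP in the gas phase, in electronic energy, between the separate, relaxed molecules of the two sides.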